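`C[Si](C)(C)Oc1cccc(-[c:3]2[n:6][s:7][c:5](=O)[o:8]2)c1>>C[Si](C)(C)Oc1cccc([C:3]#[N+:6][S-:7])c1.O=[C:5]=[O:8]`

`CC(=O)c1cccc(-[c:3]2[n:6][s:7][c:5](=O)[o:8]2)c1>>CC(=O)c1cccc([C:3]#[N+:6][S-:7])c1.O=[C:5]=[O:8]`

The two reactions drawn here belong to one class: read from left to right, each is a loss of carbon dioxide from a 1,3,4-oxathiazol-2-one to a nitrile sulfide.

What stays the same in both reactions is the reacting core: a five-membered ring of two carbons, one nitrogen, one sulfur and one oxygen, with a benzene ring attached to one of its carbons. Going round the ring, C3 is bonded to N6, N6 to S7, S7 to C5, C5 to O8 and O8 to C3. C3 is the carbon that bears the benzene ring, and C5 is a carbonyl carbon, with its carbonyl oxygen outside the ring. Two bonds break, C3-O8 and S7-C5, and the ring opens at both places. No bond forms between atoms that were apart. In the product C3-N6 is drawn as a triple bond, and C5-O8 rises to a double bond.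

The one change is a group on the benzene ring. The trimethylsiloxy member has a silicon with three methyl groups, joined to the benzene ring through an oxygen; the acetyl member has a methyl ketone, joined to the benzene ring through its carbonyl carbon. In each member the group sits meta to the ring carbon that holds the five-membered ring. It is bonded to no reacting atom and to no neighbour of one: it sits further off, on the benzene ring. The products are carbon dioxide, built from C5, O8 and the carbonyl oxygen, and the nitrile sulfide, where the benzene ring stays on C3, N6 carries the positive formal charge and S7 the negative one.

A gap is called only where it is larger than 1.0 kcal/mol; one set of geometries, from B3LYP-D3(BJ)/def2-SVP, serves both kinds of energy, and the harmonic frequencies come from there too; the level and the medium stay the same throughout: B3LYP-D3(BJ)/def2-SVP, in the gas phase; the two barriers have the same kind of zero: the reactant at its lowest located minimum; a free energy here means 298.15 K and an ideal gas at 1 atm for every molecule.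

In electronic energy the barrier is 32.6 kcal/mol for the trimethylsiloxy member and 34.7 kcal/mol for the acetyl member: the trimethylsiloxy member has the lower barrier, by 2.1 kcal/mol.

The barriers in free energy are 29.1 kcal/mol for the trimethylsiloxy member and 31.3 kcal/mol for the acetyl member; the gap is 2.2 kcal/mol, and the lower barrier is the trimethylsiloxy member's.

The barriers move by -3.5 kcal/mol for the trimethylsiloxy member and by -3.4 kcal/mol for the acetyl member between electronic energy and free energy; taken as the acetyl member's barrier less the trimethylsiloxy member's, the gap is +2.1 kcal/mol in electronic energy and +2.2 kcal/mol in free energy, a move of 0.1 kcal/mol.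

Taking the counted pairs of the class together, 189 pairs of 157 reactions, 3.3 kcal/mol is the median size of a barrier's move and 0.2 kcal/mol that of a gap's; eight of ten gaps move by 0.5 kcal/mol or less; 73 of the pairs have a gap that is called in electronic energy: in free energy the order is kept in 64 of these, turned round in none and too close to call in 9; this pair is one of those counted.

Should a further pair of this class come up, take the gap in electronic energy as the estimate of the gap in free energy, usually to within 0.5 kcal/mol; against a gap's 0.2 kcal/mol, a barrier's own median move is 3.3 kcal/mol: twice as much or more; these numbers are on the change of the kind of energy alone, not on how true the harmonic treatment is.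

Here the gap moves by 0.1 kcal/mol, which is within the allowance of 0.5 kcal/mol; and the order stands: the lower barrier is the trimethylsiloxy member's in electronic energy and in free energy.

How often such an estimate holds was counted on some computed cases of the class; for further cases it may hold less often.

Outside that comparison, on the same geometries, the more reliable ωB97M-V/def2-TZVP gives electronic barriers of 40.0 kcal/mol for the trimethylsiloxy member and 42.3 kcal/mol for the acetyl member.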